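The reactant `C[C:7]1([C:4](=O)O)C[CH:2]1N` is a cyclopropane. On one ring carbon, C7, sit a methyl group and a carboxylic acid group, whose carbon is C4; on the neighbouring ring carbon, C2, sit an amino group and a hydrogen, H2. The third ring atom is a methylene carbon. The reaction as drawn is `C[C:7]1([C:4](=O)O)C[CH:2]1N>>C[C:7]1=[C:2](N)C1.O=[CH:4]O`. The steps classed with this one are steps that start from one molecule, taken from two public data sets and computed anew; they share one pattern of bonds with it: a carbon-hydrogen bond forms, a carbon-carbon bond breaks, a carbon-hydrogen bond breaks and a carbon-carbon single bond becomes a double bond. In the steps of one class the same bonds change and the same ones share an atom; the members have at most 10 non-hydrogen atoms.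

C7 carries no hydrogen of its own, and H2 is the one hydrogen on C2. The acid group and H2 stand on adjacent ring carbons, and C7-C2 is the ring bond between them. Four atoms carry the whole change: C2, C7, C4 and H2. C4-H2 forms, and C2-H2 breaks. C7-C4 breaks as well, and with that the acid group leaves the ring. C7-C2 rises to a double bond. At the saddle point the reacting atoms form a ring of four atoms. One molecule gives two. One product is formic acid, in which C4 now bears the former H2 beside its carbonyl oxygen and hydroxyl group. The other is a cyclopropene: its three-membered ring now holds a double bond, with the amino group on C2 and the methyl group on C7.

Both barriers count from the minimum at the reactant end of the path, at B3LYP-D3(BJ)/def2-SVP, with geometries and harmonic frequencies of that level, as an ideal gas at 298.15 K and 1 atm; in this class one molecule passes through the saddle point. A free energy of activation holds more than the electronic barrier: the changes in zero-point energy and thermal enthalpy, and the entropy change times minus the temperature. A correction of -4.4 kcal/mol leads from this step's barrier of 90.4 kcal/mol in electronic energy to 86.0 kcal/mol in free energy. Taken alone the entropy term amounts to -0.3 kcal/mol; with one molecule, translation is kept and rotation nearly so, and what changes is vibration. Counted over 270 of the class's steps, the correction has a median of -3.1 kcal/mol; the middle four fifths reach from -6.1 kcal/mol to -2.0 kcal/mol; the step told here lies inside that range. An estimate for a further step of the class: its electronic barrier with 3.1 kcal/mol taken off, give or take 3.0 kcal/mol; at least four counted steps in five bear that out. Checked on this step itself: 87.3 kcal/mol from the rule, 86.0 kcal/mol from the calculation, a distance of 1.3 kcal/mol, inside the margin.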